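`CC(C)(C)c1ccc(-[c:1]2[n:5][s:4][c:8](=O)[o:7]2)cc1`

In the starting molecule C1 carries a benzene ring with a tert-butyl group para to it, and C8 carries a carbonyl oxygen; the step as drawn is `CC(C)(C)c1ccc(-[c:1]2[n:5][s:4][c:8](=O)[o:7]2)cc1>>CC(C)(C)c1ccc([C:1]#[N+:5][S-:4])cc1.O=[C:8]=[O:7]`. As drawn, from left to right, this step is a loss of carbon dioxide from a 1,3,4-oxathiazol-2-one to a nitrile sulfide.

On the left stands one molecule, `CC(C)(C)c1ccc(-[c:1]2[n:5][s:4][c:8](=O)[o:7]2)cc1`, a heterocycle joined to that benzene ring. The heterocycle has five ring atoms: two carbons, one nitrogen, one sulfur and one oxygen. Going round it, C1 is bonded to N5 and O7, N5 to S4, S4 to C8, and C8 to O7. C1 bears no hydrogen, and neither does C8. Each of the two ring carbons has O7 as a neighbour, while N5 is the other ring neighbour of C1 and S4 the other ring neighbour of C8.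

On the right stand two molecules. Two bonds break, C1-O7 and S4-C8, and the ring comes apart into a piece of three ring atoms and a piece of two. No new bond joins atoms that were apart in the ring. The larger molecule is the nitrile sulfide `CC(C)(C)c1ccc([C:1]#[N+:5][S-:4])cc1`, an open chain of C1, N5 and S4 on the benzene ring. C1-N5 rises to a triple bond. N5 bears a formal positive charge and S4, at the end of the chain, a formal negative charge. The smaller molecule is carbon dioxide, `O=[C:8]=[O:7]`. O7 leaves C1 and has C8 as its only partner. C8-O7 rises to a double bond, and C8 has the two oxygens as its only neighbours.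

Electronic energies in the gas phase are used throughout; each reaction energy is taken between the separate, relaxed molecules of the two sides; the geometries come from B3LYP-D3(BJ)/def2-SVP and stay the same at both levels. This step's reaction energy reads 14.5 kcal/mol at B3LYP-D3(BJ)/def2-SVP and 11.6 kcal/mol at B3LYP-D3(BJ)/def2-TZVP; that is a shift of -2.9 kcal/mol. For this class (261 counted steps), the same change of level shifts the reaction energy by -2.9 kcal/mol in the median, by -3.2 kcal/mol to -2.2 kcal/mol in eight of ten; this step, one of those counted, lies inside that span. Given a further step of the class, take 2.9 kcal/mol off the value at B3LYP-D3(BJ)/def2-SVP, and the result estimates that step's reaction energy at B3LYP-D3(BJ)/def2-TZVP, usually to within 0.7 kcal/mol, as far as that span reaches from the median; the margin is on the shift between the two levels alone, not on how accurate either level is. On this step 14.5 kcal/mol less 2.9 kcal/mol gives 11.6 kcal/mol, which is the value computed at B3LYP-D3(BJ)/def2-TZVP to the tenth.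

How often such an estimate holds was counted on some computed cases of the class; for further cases it may hold less often.

B3LYP-D3(BJ)/def2-TZVP puts this step's reaction energy too low: on the same geometries ωB97M-V/def2-TZVP gives +21.7 kcal/mol.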